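`N[C:5](=O)[CH2:2][CH2:6][OH:9]`

Two bonds have to break and one has to form: C2-C5 breaks, C6-O9 breaks, and C5-O9 forms. The reactant `N[C:5](=O)[CH2:2][CH2:6][OH:9]` is a primary amide whose carbonyl carbon C5 carries a two-carbon chain, C2 then C6, closed off by the hydroxyl oxygen O9. The products are `[CH2:6]=[CH2:2]` and `N[C:5](=O)[OH:9]`. Between the drawn structures, C6-C2 rises to a double bond, and O9 keeps its hydrogen while exchanging C6 for C5 as its carbon neighbour. The four reacting atoms C5, C2, C6 and O9 are bonded in a row in the reactant, so the new bond closes them into a ring of four atoms at the saddle point. C5 bears the amino nitrogen and the carbonyl oxygen; C2 and C6 are plain methylene groups.

Several questions follow from this reading. How long are the three bonds at the saddle point? How far has each come? Where does charge sit on the ring? Does the saddle point look like either side?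

On geometry, the calculation gives lengths of 1.68 Å for C5-O9 and 1.93 Å for C2-C5 and 1.95 Å for C6-O9 at the transition state. For what comes next, bond orders are Wiberg bond orders in the IAO basis and charges are IAO charges, at B3LYP-D3(BJ)/def2-SVP on the data set's geometries. On how far the changes have come: C5-O9 stands at 55% of its change in bond order at the transition state, C2-C5 stands at 51% of its change in bond order, and C6-O9 stands at 60% of its change in bond order. For the two breaking bonds, the bond order of C6-O9 at the transition state, 0.39, is smaller than that of C2-C5, 0.46. The bond of the nascent alkene appears as C6-C2 with a bond order of 1.36 at the transition state. On the position of the saddle point between the two sides, the transition state is central.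

The question of charge concerns the two carbons that give up a neighbour and the two atoms that join. The calculation places C2 with a charge of -0.38 e at the transition state and C6 with a charge of -0.07 e. The joining atoms are C5 with a charge of 0.55 e and O9 with a charge of -0.57 e.

What remains is the cost of reaching this four-membered arrangement. On conventions, what follows is electronic energy at B3LYP-D3/TZVP in the gas phase wherever nothing else is named, with each barrier counted from the reactant as the data set optimised it on its own. The energies are the RGD1 data set's own, at B3LYP-D3/TZVP; the set assigned the saddle point to this reaction with a trained classifier and reports no path followed from it at a DFT level; bond orders and charges are ours, at B3LYP-D3(BJ)/def2-SVP on the data set's geometries. The calculation gives a barrier of 74.0 kcal/mol in electronic energy at B3LYP-D3/TZVP in the gas phase (above the reactant as the data set optimised it on its own). How do the two sides compare? The calculation yields a reaction energy of 19.0 kcal/mol in electronic energy at B3LYP-D3/TZVP in the gas phase (between the molecules of the two sides, each as the data set optimised it on its own). For the back reaction, in which the alkene and the carbamic acid recombine, it gives a reverse barrier of 55.0 kcal/mol in electronic energy at B3LYP-D3/TZVP in the gas phase (above the separate products, each as the data set optimised it on its own).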